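Notes to self, azide plus nitrile, structures ahead of anything else. In the azide `C[N:7]=[N+:8]=[N-:4]` a methyl group sits on N7, N8 is the middle nitrogen with the formal positive charge, and N4 is the terminal nitrogen with the formal negative charge. The azide chain is drawn with two double bonds in a row. In the nitrile `[N:3]#[C:5]C(F)(F)F` a trifluoromethyl group sits on C5, and C5 is tied to N3 by a triple bond. N3 carries nothing else, and N4 carries nothing apart from N8. With the labels in place, the step reads `C[N:7]=[N+:8]=[N-:4].FC(F)(F)[C:5]#[N:3]>>C[n:7]1[n:8][n:4][n:3][c:5]1C(F)(F)F`.

The step drawn here, read from left to right, is a 1,3-dipolar cycloaddition of an organic azide to a nitrile.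

Two bonds form: N7-C5 and N4-N3. The drawn product `C[n:7]1[n:8][n:4][n:3][c:5]1C(F)(F)F` has a five-membered ring of four nitrogens and one carbon, with both formal charges of the azide gone. On the azide side the ring takes in N7, N8 and N4; on the nitrile side it takes in C5 and N3. The methyl group and the trifluoromethyl group end up on neighbouring ring atoms, N7 and C5. The drawing says what gets joined to what. Heights and distances along the path have to come from the calculation.

Ground rules: what follows is electronic energy at B3LYP-D3(BJ)/def2-SVP in the gas phase wherever nothing else is named, with each barrier counted from the complex of the two partners. Also, by bond order is meant the Wiberg bond order in the IAO basis, by charge the IAO charge.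

How long are N7-C5 and N4-N3 at a point on the path, and what is the energy there? 25% into the stretch of the path in which the bonds change, the electronic energy at B3LYP-D3(BJ)/def2-SVP in the gas phase stands at 14.8 kcal/mol above the complex of the two partners; N7-C5 is 2.07 Å long (bond order 0.23), N4-N3 is 2.38 Å long (0.14).

Where does the transition state lie? The transition state lies at 41% of the stretch of the path in which the bonds change.

How high is it? The climb to it comes out as a barrier of 17.7 kcal/mol in electronic energy above the complex of the two partners at B3LYP-D3(BJ)/def2-SVP in the gas phase. Right beside that stands a barrier of 21.5 kcal/mol in electronic energy above the complex of the two partners at ωB97M-V/def2-TZVP//B3LYP-D3(BJ)/def2-SVP in the gas phase.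

How far have the two forming bonds come at that point? The two forming bonds have made 28% of their change in bond order at the transition state, on average: by that measure (under 40% early, over 60% late) it is early; where it lies on the way, in per cent of the stretch, is another measure. The path runs in one stage.

Then N7-C5 and N4-N3 once more: 49% into the stretch of the path in which the bonds change, the electronic energy at B3LYP-D3(BJ)/def2-SVP in the gas phase stands at 16.4 kcal/mol above the complex of the two partners; N7-C5 is 1.77 Å long (bond order 0.57), N4-N3 is 2.14 Å long (0.42).

The point at 49% of that stretch is not the path's end: its energy stands 50.8 kcal/mol above the minimum at the product end of the path. For the whole step, the calculation gives a reaction energy in electronic energy between the minima at the two ends of the path at B3LYP-D3(BJ)/def2-SVP in the gas phase that comes to -34.4 kcal/mol.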